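`CC(C)(C)c1ccc[n:7][c:4]1[N:2]=[N+:3]=[N-:1]>>CC(C)(C)c1ccc[n:7]2[c:4]1[n:2][n:3][n:1]2`

`C[Si](C)(C)Cc1ccc[n:7][c:4]1[N:2]=[N+:3]=[N-:1]>>C[Si](C)(C)Cc1ccc[n:7]2[c:4]1[n:2][n:3][n:1]2`

The two reactions shown share their class: either one, taken from left to right as drawn, is an azide-tetrazole ring closure.

In both the tert-butyl member and the (trimethylsilyl)methyl member, the left-hand side is a pyridine ring with an azide group on C4, the ring carbon bonded to the ring nitrogen N7. The azide group is a chain of three nitrogens: N2 on C4, then the central N3, then the terminal N1, with a formal positive charge on N3 and a formal negative charge on N1. The right-hand side is a bicyclic molecule that carries no formal charges. It has one bond that the left-hand side lacks: N7-N1 forms. This bond closes a five-membered ring of C4, N2, N3, N1 and N7, a tetrazole ring that shares C4 and N7 with the six-membered ring. No pair of atoms bonded on the left-hand side has lost its bond. The changed group is the substituent on the ring carbon next to C4: a tert-butyl group in the tert-butyl member, a (trimethylsilyl)methyl group in the (trimethylsilyl)methyl member. It occupies this position on both sides, next to C4, which bears the azide group on the left-hand side and is a fusion atom of the two rings on the right-hand side.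

Which member has the lower, that is the more negative, reaction energy is said only for differences above 1.0 kcal/mol; structures are not part of the comparison: reactants and products are those optimised at B3LYP-D3(BJ)/def2-SVP for both levels; the four reaction energies are electronic energies, computed for the gas phase; both reaction energies are defined alike: the difference between the reactant and the product, each at its lowest located minimum, with the left-hand side subtracted.

The tert-butyl member has a reaction energy of -3.0 kcal/mol at B3LYP-D3(BJ)/def2-SVP, the (trimethylsilyl)methyl member one of -0.9 kcal/mol; the tert-butyl member's reaction energy is the lower of the two, by 2.1 kcal/mol.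

The reaction energies at B3LYP-D3(BJ)/def2-TZVP are -2.9 kcal/mol (the tert-butyl member) and -0.8 kcal/mol (the (trimethylsilyl)methyl member), so that the tert-butyl member lies 2.1 kcal/mol lower.

Subtracting the tert-butyl member's reaction energy from the (trimethylsilyl)methyl member's gives the energy of a formal exchange: the (trimethylsilyl)methyl member's reaction forwards, the tert-butyl member's backwards.

From B3LYP-D3(BJ)/def2-SVP to B3LYP-D3(BJ)/def2-TZVP, +0.1 kcal/mol is the shift of the tert-butyl member's reaction energy and +0.1 kcal/mol that of the (trimethylsilyl)methyl member's; the difference is +2.1 kcal/mol both times: unchanged to the tenth.

In this class, where 447 pairs of 391 reactions are counted, the median sizes are 0.1 kcal/mol for the shift of a reaction energy and 0.1 kcal/mol for the change of a difference; in eight pairs out of ten the change stays at 0.3 kcal/mol or less; a lower member is named at B3LYP-D3(BJ)/def2-SVP in 162 pairs; at B3LYP-D3(BJ)/def2-TZVP that member stays lower in 153, gives way in none, and the call is too close in 9; this pair was itself counted for the class.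

For a pair of the class that was not counted, the difference at B3LYP-D3(BJ)/def2-TZVP can be put equal to the one at B3LYP-D3(BJ)/def2-SVP, a rule that is off by 0.3 kcal/mol or less eight times out of ten; the ranking is kept in 153 of 162 ranked pairs; for a single reaction energy the median shift, 0.1 kcal/mol, is not above the 0.1 kcal/mol by which a difference changes; the 0.3 kcal/mol reflects how the differences scatter, not how accurate either level is.

In this pair the difference is the same to the tenth at both settings, within the rule's 0.3 kcal/mol; the tert-butyl member stays the lower member, at B3LYP-D3(BJ)/def2-SVP and at B3LYP-D3(BJ)/def2-TZVP.

How often such an estimate holds was counted on some computed cases of the class; for further cases it may hold less often.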